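Notes to self on this step: `CC[C@@:3]1(c2ccc(Cl)cc2)[CH2:7][C:1](=O)[O:5]1>>CC[C:3](c1ccc(Cl)cc1)=[O:5].O=[C:1]=[CH2:7]`.

Looking at the lactone ring, the forecaster thought of a concerted but asynchronous loss of C7-C3 and O5-C1. The step drawn here, read from left to right, is a [2+2] cycloreversion of a beta-lactone to a ketene and a carbonyl compound.

Worth reading the drawing slowly. The ring is four-membered and runs through C3, C7, C1 and O5. C3 carries an ethyl group and a para-chlorophenyl ring, and C1 carries the carbonyl oxygen outside the ring. On the right-hand side C7-C3 and O5-C1 break, C3-O5 rises to a double bond in the ketone, and C7-C1 rises to a double bond in ketene.

The forecaster reasoned that stretching C7-C3 would place positive character on a tertiary benzylic carbon that the aryl ring could delocalize. It also expected lone-pair donation from O5 into C3 to favour early cleavage of C7-C3. The forecaster judged that O5-C1, an ester-type bond, would get no such help from the polarization. It expected a long C7-C3 and an O5-C1 only moderately stretched at the transition state.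

For the overall look of the structure, the forecaster reasoned that an endothermic reaction would push the leading bond past the midpoint of the path. It reasoned that the lagging bond would keep the structure roughly midway overall, and it concluded that the transition state would be central.

The forecaster argued that the loss of two sigma bonds would be only partly repaid by the new pi bonds. It expected aryl stabilization of the developing charge to put the barrier somewhat below those of unsubstituted four-membered lactones.

With the forecast laid out, on to the calculated structure. The optimised saddle point has a single imaginary frequency of 361i cm-1. Looking at the motion itself, C7-C3 makes up 46% of the stretching of the two breaking bonds in the imaginary mode, and O5-C1 makes up 54% of the stretching of the two breaking bonds in the imaginary mode.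

Start with the ring carbon-carbon bond, which the calculation gives as C7-C3 at 1.55 Å at the reactant end of the path and then as C7-C3 at 2.43 Å at the transition state. The forecast of 2.25 Å for C7-C3 came out 0.18 Å too short. Over on the carbon-oxygen side the optimised structures have O5-C1 at 1.37 Å at the reactant end of the path and O5-C1 at 1.60 Å at the transition state. For this bond, the forecast of 1.75 Å for O5-C1 came out 0.15 Å too long, which counts as a hit.

Next, the bonding. By bond order is meant the Wiberg bond order in the IAO basis, by charge the IAO charge, at B3LYP-D3(BJ)/def2-SVP. The saddle point carries C7-C3 with a bond order of 0.28 at the transition state and O5-C1 with a bond order of 0.62. On the other side of the ledger stand C7-C1 with a bond order of 1.37 and C3-O5 with a bond order of 1.26. In terms of progress, C7-C3 has covered 71% of the way to its product bond order, while O5-C1 has covered 41% of the way to its product bond order. C7-C3 is further along than O5-C1 at the transition state, with a synchronicity of 0.73 at the transition state. For the pair, the two breaking bonds have made 56% of their change in bond order on average at the transition state. The look of the structure: the blind forecast that the transition state would be central holds: the transition state is central. Along the path the bonds change in one stage.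

That leaves the energetics of the whole thing. Unless something else is named, an energy here is a free energy (harmonic, 1 atm) at ωB97M-V/def2-TZVP on geometries from B3LYP-D3(BJ)/def2-SVP in the gas phase, and a barrier is counted from the minimum at the reactant end of the path. For the overall step the calculation gives a reaction energy of 15.6 kcal/mol in free energy (harmonic, 1 atm) between the minima at the two ends of the path at ωB97M-V/def2-TZVP//B3LYP-D3(BJ)/def2-SVP in the gas phase. For the climb to the saddle point it has a barrier in free energy (harmonic, 1 atm) above the minimum at the reactant end of the path at ωB97M-V/def2-TZVP//B3LYP-D3(BJ)/def2-SVP in the gas phase that comes to 51.8 kcal/mol. The blind forecast of 42.0 kcal/mol for the barrier in free energy (harmonic, 1 atm) above the minimum at the reactant end of the path at ωB97M-V/def2-TZVP//B3LYP-D3(BJ)/def2-SVP in the gas phase came out 9.8 kcal/mol too low.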